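Five atoms make up the ring in which the bonds change, and we put the step on the board as drawn: `[N-:5]=[N+:1]=[O:3].Fc1ccc([C:6]#[CH:9])cc1>>Fc1ccc(-[c:6]2[o:3][n:1][n:5][cH:9]2)cc1`.

The step drawn here, read from left to right, is a 1,3-dipolar cycloaddition of nitrous oxide to an alkyne.

Let us read the drawing. O3 and N5 are the two ends of the three-atom chain, with N1 in the middle. C6 carries the fluorinated benzene ring and C9 carries its hydrogen. Two bonds form, O3-C6 and N5-C9, and the chain and the alkyne close into one ring.

Which number do we mean when we say the barrier of this step? How high does the saddle point stand? How far does that height move from one kind of energy to the next, and how far from one level to the next on the same geometries?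

Before we write any height, we fix what a bare number stands for: unless the sentence names something else, read every energy as electronic energy at ωB97M-V/def2-TZVP on geometries from B3LYP-D3(BJ)/def2-SVP in the gas phase and every barrier as measured from the separated molecules. With that agreed, the calculation finds a barrier that comes to 29.0 kcal/mol in electronic energy above the separated molecules at ωB97M-V/def2-TZVP//B3LYP-D3(BJ)/def2-SVP in the gas phase.

We start from this bare electronic energy and give each kind of energy its own column on the board. Zero-point energy comes in at the next column, where we write a barrier that comes to 29.5 kcal/mol in electronic energy with zero-point energy above the separated molecules at ωB97M-V/def2-TZVP//B3LYP-D3(BJ)/def2-SVP in the gas phase. At B3LYP-D3(BJ)/def2-SVP in the gas phase, electronic energy with zero-point energy in place of electronic energy moves the barrier, counted from the separated molecules, by 0.5 kcal/mol: the two values count as about the same.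

The enthalpy of activation is the difference in enthalpy between the saddle point and the reactants, with the thermal energy of the molecular motions and the pressure-volume term included beside the zero-point energy. Its column carries a barrier that comes to 29.0 kcal/mol in enthalpy above the separated molecules at ωB97M-V/def2-TZVP//B3LYP-D3(BJ)/def2-SVP in the gas phase. At B3LYP-D3(BJ)/def2-SVP in the gas phase, enthalpy in place of electronic energy moves the barrier, counted from the separated molecules, by 0.0 kcal/mol: the two values count as about the same.

Free energy fills the column after that, and there we write a barrier that comes to 39.3 kcal/mol in free energy (harmonic, 1 atm) above the separated molecules at ωB97M-V/def2-TZVP//B3LYP-D3(BJ)/def2-SVP in the gas phase. At B3LYP-D3(BJ)/def2-SVP in the gas phase, free energy (harmonic, 1 atm) in place of electronic energy raises the barrier, counted from the separated molecules, by 10.3 kcal/mol.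

Up to here the low modes count as harmonic vibrations. Treating them after Grimme, we write a barrier that comes to 40.0 kcal/mol in free energy (low modes after Grimme, 1 atm) above the separated molecules at ωB97M-V/def2-TZVP//B3LYP-D3(BJ)/def2-SVP in the gas phase.

The standard state is the remaining choice on this side of the board. The harmonic free energy moved to the other standard state gives a barrier that comes to 37.4 kcal/mol in free energy (harmonic, 1 M) above the separated molecules at ωB97M-V/def2-TZVP//B3LYP-D3(BJ)/def2-SVP in the gas phase. The same move with the low modes after Grimme gives a barrier that comes to 38.1 kcal/mol in free energy (low modes after Grimme, 1 M) above the separated molecules at ωB97M-V/def2-TZVP//B3LYP-D3(BJ)/def2-SVP in the gas phase.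

Now we keep the geometries and change the level instead. One set of structures, the saddle point and the minima on both sides as optimised at B3LYP-D3(BJ)/def2-SVP, gives a barrier in electronic energy above the separated molecules in the gas phase of 23.2 kcal/mol at B3LYP-D3(BJ)/def2-SVP, 29.2 kcal/mol at M06-2X/6-311+G(d,p), 32.0 kcal/mol at M06-2X/def2-TZVP, 26.1 kcal/mol at PBE0-D3(BJ)/def2-TZVP and 29.0 kcal/mol at ωB97M-V/def2-TZVP.

Each of these can be set against the geometry's own level. In electronic energy in the gas phase, the change from B3LYP-D3(BJ)/def2-SVP to PBE0-D3(BJ)/def2-TZVP//B3LYP-D3(BJ)/def2-SVP raises the barrier, counted from the separated molecules, by 2.9 kcal/mol. In electronic energy in the gas phase, the change from B3LYP-D3(BJ)/def2-SVP to M06-2X/6-311+G(d,p)//B3LYP-D3(BJ)/def2-SVP raises the barrier, counted from the separated molecules, by 6.0 kcal/mol. In electronic energy in the gas phase, the change from B3LYP-D3(BJ)/def2-SVP to M06-2X/def2-TZVP//B3LYP-D3(BJ)/def2-SVP raises the barrier, counted from the separated molecules, by 8.8 kcal/mol.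

Where does the step lead? The ring closure carries a reaction energy that comes to -42.0 kcal/mol in electronic energy between the minima at the two ends of the path at B3LYP-D3(BJ)/def2-SVP in the gas phase. It also carries a reaction energy that comes to -43.6 kcal/mol in electronic energy between the minima at the two ends of the path at ωB97M-V/def2-TZVP//B3LYP-D3(BJ)/def2-SVP in the gas phase.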